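The bonds to sort out in `COC[N+:2](=[CH2:3])[C-:1](C#N)[C:6](C)=[O:9]>>COC[N:2]1[CH2:3][O:9][C:6](C)=[C:1]1C#N`: C3-O9 forms, and no bond is drawn as breaking outright. N2-C3 drops to a single bond, C6-O9 drops to a single bond, and C1-C6 rises to a double bond. The step drawn here, read from left to right, is a ring closure of an acyl azomethine ylide to a 4-oxazoline.

Reading the left side: C1 bears the formal minus charge, N2 bears the formal plus, and C3 is the methylene end on N2. C1 carries the cyano group and also C6, which holds a methyl group and the oxygen O9. N2 has the methoxymethyl group. The product is a five-membered ring.

Open questions for the saddle point. How long is the new carbon-oxygen contact there? How far have these bonds moved? Which end of the new bond changes its charge on the way? How high is the climb, and where does the step end? Does anything stop on the way from left to right? The path runs in one stage.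

The optimised structure has a C3-O9 distance of 2.05 Å at the transition state, against a C3-O9 distance of 1.45 Å at the product end of the path. A note for later: bond orders are Wiberg bond orders in the IAO basis and charges are IAO charges, at B3LYP-D3(BJ)/def2-SVP. The new bond shows a bond order of 0.37 for C3-O9 at the transition state, and C3-O9 has made 33% of its change in bond order. Around it the calculation has a bond order of 1.35 for C1-C6, a bond order of 1.44 for N2-C3 and a bond order of 1.44 for C6-O9. Where does that put the saddle point between the two ends? The transition state is early.

Now the charges at the two ends of the new bond. For C3 the calculation sets a charge of -0.18 e on C3 at the reactant end of the path beside a charge of -0.02 e on C3 at the transition state. For O9 the pair is a charge of -0.47 e on O9 at the reactant end of the path and a charge of -0.45 e on O9 at the transition state.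

Now the height of the climb: unless something else is named, barriers are counted from the reactant at its lowest located minimum and given in free energy (low modes after Grimme, 1 atm), in the gas phase, at ωB97M-V/def2-TZVP//B3LYP-D3(BJ)/def2-SVP. The climb comes out as a barrier of 7.3 kcal/mol in free energy (low modes after Grimme, 1 atm) above the reactant at its lowest located minimum at ωB97M-V/def2-TZVP//B3LYP-D3(BJ)/def2-SVP in the gas phase. The step closes with a -10.3 kcal/mol reaction energy in free energy (low modes after Grimme, 1 atm) between the reactant and the product, each at its lowest located minimum at ωB97M-V/def2-TZVP//B3LYP-D3(BJ)/def2-SVP in the gas phase.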